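A: Start with what the forecaster had in view. It saw the reactant `CCOC(=O)[C@H:8]([C:7]#[CH:9])[O:6][CH:1]=[CH2:3]`, the product `CCOC(=O)[CH:8]=[C:7]=[CH:9][CH2:3][CH:1]=[O:6]`, the list of bonds that change, and what was asked. It saw no number of the calculation.

B: What can anyone read off the drawing?

A: C3-C9 forms and O6-C8 breaks. The reacting atoms C3, C1, O6, C8, C7 and C9 make a ring of six atoms at the transition state, with the ester carbonyl group s-cis to the emerging C8-C7 double bond. C1 ends as an aldehyde carbon. C8, C7 and C9 end as an allene. The ester group stands on C8, the carbon that gives up its oxygen.

B: How did the reasoning run toward a barrier?

A: The forecaster reasoned that C8 would take on some positive character as its bond to oxygen stretched. It thought the ester group should count against that, and it thought that conjugation with the emerging double bond should make up for it. The forecaster saw nothing in the way at the alkyne hydrogen or at the plain vinyl end, so it expected a barrier close to that of an unsubstituted ether of this kind. The forecaster argued that the linear alkyne would bend toward C3 only reluctantly, and it expected that to set the height.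

B: And the geometry?

A: The forecaster pictured a new carbon-carbon bond that would still be long and a carbon-oxygen bond that would be clearly stretched. It expected the bond orders round the ring to sit midway between their two ends, so it guessed a central transition state.

B: Then to the computed structure. What is the path like?

A: In the calculation the path runs in one stage. For the closing contact, the optimised saddle point has a C3-C9 distance of 2.30 Å at the transition state, on the way to a C3-C9 distance of 1.51 Å at the product end of the path. The blind forecast of 2.25 Å for C3-C9 at the transition state came out 0.05 Å too short, which counts as a hit.

B: Now the bond to oxygen.

A: It starts from an O6-C8 distance of 1.42 Å at the reactant end of the path, and the saddle point shows an O6-C8 distance of 1.80 Å at the transition state. On that stretch, the forecast of 1.95 Å for O6-C8 came out 0.15 Å too long, which counts as a hit.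

B: Lengths are one thing. How far have the bonds themselves changed?

A: A word on definitions: the bond orders are of Wiberg's kind, in the IAO basis and the charges are IAO charges, at B3LYP-D3(BJ)/def2-SVP. The saddle point carries a C3-C9 bond order of 0.28 at the transition state and an O6-C8 bond order of 0.52. Counted as progress, C3-C9 has covered 28% of the way to its product bond order, and O6-C8 has covered 45% of the way to its product bond order.

B: What about the bonds that only change their order?

A: Round the ring one finds a C1-O6 bond order of 1.32, a C8-C7 bond order of 1.31 and a C3-C1 bond order of 1.56. The alkyne bond keeps a C7-C9 bond order of 2.51.

B: Where does that place the saddle point on the path?

A: On average the two forming and breaking bonds stand at 36% of their change in bond order. The blind forecast that the transition state would be central does not hold: this is an early transition state.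

B: Does a surrounding medium touch the barrier?

A: The convention comes in here: unless something else is named, an energy here is an electronic energy with zero-point energy at ωB97M-V/def2-TZVP on geometries from B3LYP-D3(BJ)/def2-SVP in the gas phase, and a barrier is counted from the reactant at its lowest located minimum. For the polar medium, going from the gas phase to the SMD (solvation model based on density) continuum model of acetonitrile at B3LYP-D3(BJ)/def2-SVP, in electronic energy, moves the barrier, counted from the reactant at its lowest located minimum, by 0.6 kcal/mol, which counts as about the same. For the other one, going from the gas phase to the SMD (solvation model based on density) continuum model of toluene at B3LYP-D3(BJ)/def2-SVP, in electronic energy, moves the barrier, counted from the reactant at its lowest located minimum, by 0.7 kcal/mol, which counts as about the same.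

B: And where does the step end in energy?

A: The product side lies at a reaction energy in electronic energy with zero-point energy between the separate, relaxed molecules of the two sides at ωB97M-V/def2-TZVP//B3LYP-D3(BJ)/def2-SVP in the gas phase that comes to -26.4 kcal/mol.

B: How high is the climb, and how do the functionals spread?

A: On the fixed geometries the cheapest treatment yields a barrier in electronic energy with zero-point energy above the reactant at its lowest located minimum at B3LYP-D3(BJ)/def2-SVP in the gas phase that comes to 24.4 kcal/mol. Another functional returns a barrier in electronic energy with zero-point energy above the reactant at its lowest located minimum at M06-2X/def2-TZVP//B3LYP-D3(BJ)/def2-SVP in the gas phase that comes to 31.2 kcal/mol. The reference treatment arrives at a barrier in electronic energy with zero-point energy above the reactant at its lowest located minimum at ωB97M-V/def2-TZVP//B3LYP-D3(BJ)/def2-SVP in the gas phase that comes to 29.9 kcal/mol. The blind forecast of 31.0 kcal/mol for the barrier in electronic energy with zero-point energy above the reactant at its lowest located minimum at ωB97M-V/def2-TZVP//B3LYP-D3(BJ)/def2-SVP in the gas phase came out 1.1 kcal/mol too high, which counts as a hit.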